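Read as drawn, `COC(=O)[C@H]1[C@H](S(C)(=O)=O)[C@:9]2(C)[N:5]=[N:2][C@H:3]1[N:1]=[N:8]2>>COC(=O)[C@H]1[C@H](S(C)(=O)=O)[C:9](C)=[N:5][N:2]=[CH:3]1.[N:1]#[N:8]` carries a methyl group on C9 and a hydrogen on C3. The carbon next to C9 bears a methylsulfonyl group and a hydrogen. The carbon next to C3 bears a methyl ester group and a hydrogen, and these two substituted carbons are bonded to each other. In the reactant, `COC(=O)[C@@H]1[C@H:3]2[N:2]=[N:5][C@:9](C)([N:8]=[N:1]2)[C@H]1S(C)(=O)=O`, C9 and C3 are the bridgeheads. Three bridges of two atoms each connect them: N5 and N2, N1 and N8, and the pair of substituted carbons. Each pair of nitrogens is drawn with a double bond between its atoms. Any two of the bridges make up a six-membered ring with the bridgeheads, and the bicycle holds three such rings. C9 has four neighbours and no hydrogen: the methyl carbon, the sulfonyl-bearing carbon, N5 and N8. C3 has the ester-bearing carbon, N1, N2 and its hydrogen.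

As drawn, from left to right, this step is a retro-Diels-Alder loss of dinitrogen from the bicyclic adduct of an azine and an alkene.

Two bonds break in this step, C9-N8 and N1-C3. Both belong to one bridge: they are the two links that tie N1 and N8 to the bridgeheads. With both broken, N1 and N8 leave as a molecule of dinitrogen, `[N:1]#[N:8]`. N8-N1 rises to a triple bond. As drawn, the step forms no new bond between atoms that were apart. In the bridge that stays, C9-N5 rises to a double bond, C3-N2 rises to a double bond, and N2-N5 drops to a single bond. The remaining product is `COC(=O)[C@@H]1[CH:3]=[N:2][N:5]=[C:9](C)[C@H]1S(C)(=O)=O`, a single six-membered ring of C9, N5, N2, C3 and the two substituted carbons. C9 ends with three neighbours: the methyl carbon, the sulfonyl-bearing carbon and N5. C3 ends with the ester-bearing carbon, N2 and its hydrogen. Counted over the drawing, the reactant has two nitrogen-nitrogen double bonds, and the products have two carbon-nitrogen double bonds and one nitrogen-nitrogen triple bond. The ester group and the methylsulfonyl group are drawn alike on both sides, each on its own ring carbon.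

Energies are electronic, at B3LYP-D3(BJ)/def2-SVP in the gas phase, counted from the minimum at the reactant end of the path; how far a bond has come means the share made of its change in Wiberg bond order between the path's two ends. The barrier comes to 7.3 kcal/mol, the reaction energy to -40.2 kcal/mol. The saddle point has C9-N8 at 1.83 Å (bond order 0.55) and N1-C3 at 1.76 Å (bond order 0.61). At the saddle point the two breaking bonds have come 39% of their way on the mean; its class, 376 steps computed alike, has a median of 39%, with eight of ten from 36% to 42%: this step lies inside that span. Cut in two at their median reaction energy, -35.3 kcal/mol, these steps stand so: the more downhill half has its saddle points at a median of 38%, the other half at 39%: within a point of each other: in this class the two halves do not part; this step is of the more downhill half. Three classes, computed alike and ordered by their median reaction energies, each with that median and, behind it, the median of how far the bonds have come at its saddle points: this step's own class, 376 steps: -35.3 kcal/mol, 39%; 337 steps of the kind a retro-Diels-Alder loss of dinitrogen from a 3,6-dihydropyridazine to a diene: -31.5 kcal/mol, 39%; 117 steps of the kind a four-centre beta-elimination of a 2-substituted ethylsilane: -7.2 kcal/mol, 54%. In this step's class the bonds have come within 3 points of the class's median in eight of ten or more of the steps: so much to allow for on a next step of the class.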